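`COC[C:9]1=[CH:7][N:1](C(=O)OC)[CH2:5]1`

Start with what hangs on the ring. The nitrogen N1 carries a methoxycarbonyl group, and C9, one end of the ring double bond, carries a methoxymethyl group. Beside them, C7 has a single hydrogen, and C5 is a plain methylene joined to N1 and C9. Drawn out, with labels on the reacting atoms, the step is `COC[C:9]1=[CH:7][N:1](C(=O)OC)[CH2:5]1>>COC[C:9](/[CH:7]=[N:1]/C(=O)OC)=[CH2:5]`. The starting material has a four-membered ring, and the product has no ring at all. The step drawn here, read from left to right, is a ring opening of N-acyl-2-azetines to N-acyl-1-azadienes.

Going by the drawing, N1-C5 breaks. N1-C7 rises to a double bond, C9-C5 rises to a double bond, and C7-C9 drops to a single bond. The product is therefore an open chain, with the methoxycarbonyl group still on a nitrogen that is now doubly bonded to C7, and a methylene end on C9.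

Anyone planning around this ring has three questions. How high is the barrier to opening it? What does the reaction energy come to? How far do those numbers differ from one level of theory to another?

The saddle point and the minima on both sides were optimised at B3LYP-D3(BJ)/def2-SVP in the gas phase, and each other level here is a single point on those geometries. What follows is electronic energy at B3LYP-D3(BJ)/def2-SVP in the gas phase, with each barrier counted from the reactant at its lowest located minimum, wherever nothing else is named. For this ring opening the calculation has a 33.9 kcal/mol barrier above the reactant at its lowest located minimum, in electronic energy at B3LYP-D3(BJ)/def2-SVP in the gas phase. Setting the open chain against the ring gives a reaction energy of -13.4 kcal/mol between the reactant and the product, each at its lowest located minimum, in electronic energy at B3LYP-D3(BJ)/def2-SVP in the gas phase.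

Now one basis set gives way to another, with the geometries left alone. The step then has a 31.6 kcal/mol barrier above the reactant at its lowest located minimum, in electronic energy at B3LYP-D3(BJ)/6-31G(d)//B3LYP-D3(BJ)/def2-SVP in the gas phase. From B3LYP-D3(BJ)/def2-SVP to B3LYP-D3(BJ)/6-31G(d)//B3LYP-D3(BJ)/def2-SVP the barrier, counted from the reactant at its lowest located minimum, falls by 2.3 kcal/mol; both barriers are in electronic energy in the gas phase. For the same pair of minima there is a reaction energy of -15.5 kcal/mol between the reactant and the product, each at its lowest located minimum, in electronic energy at B3LYP-D3(BJ)/6-31G(d)//B3LYP-D3(BJ)/def2-SVP in the gas phase.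

Next, on that second basis set, one functional gives way to another. Here the step has a 37.5 kcal/mol barrier above the reactant at its lowest located minimum, in electronic energy at M06-2X/6-31G(d)//B3LYP-D3(BJ)/def2-SVP in the gas phase. From B3LYP-D3(BJ)/def2-SVP to M06-2X/6-31G(d)//B3LYP-D3(BJ)/def2-SVP the barrier, counted from the reactant at its lowest located minimum, rises by 3.6 kcal/mol; both barriers are in electronic energy in the gas phase. The open chain and the ring then stand apart by a reaction energy of -12.9 kcal/mol between the reactant and the product, each at its lowest located minimum, in electronic energy at M06-2X/6-31G(d)//B3LYP-D3(BJ)/def2-SVP in the gas phase.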